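In the amine borane `[BH3-:8][N@H+:9](C)C[Si](C)(C)C`, the nitrogen N9 bears a methyl group, a trimethylsilylmethyl group, the hydrogen H9 and the boron B8, and B8 bears three hydrogens, H8 among them. As drawn, N9 carries a formal positive charge and B8 a formal negative one. The silicon stands one methylene group away from N9. The second molecule, `[CH2:7]=[O:1]`, is a carbonyl compound whose carbon C7 bears two hydrogens and is double-bonded to the oxygen O1. The reaction as drawn is `C[Si](C)(C)C[N@@H+:9](C)[BH3-:8].[CH2:7]=[O:1]>>C[Si](C)(C)C[N:9](C)[BH2:8].[CH3:7][OH:1]`. As drawn, from left to right, this step is a transfer of two hydrogens from an amine borane to a carbonyl group.

Reading the two sides against each other, H8 passes from B8 to C7 and H9 passes from N9 to O1. Two bonds form, H8-C7 and H9-O1, and two break, B8-H8 and H9-N9. C7-O1 drops to a single bond. On the product side, N9 has lost its hydrogen and keeps the methyl group, the trimethylsilylmethyl group and B8; B8 keeps two hydrogens; C7 now bears three hydrogens, and O1 bears the former H9. The formal charges on N9 and B8 are gone as drawn. The structures alone leave open the height of the barrier and the sequence of these bond changes.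

Here the level is B3LYP-D3(BJ)/def2-SVP in the gas phase, energies are told in electronic energy and a barrier is measured from the complex of the two partners, save where something else is named. By bond order is meant the Wiberg bond order in the IAO basis, by charge the IAO charge. The path runs in one stage. Where on that path does the transition state lie? The transition state is reached at 46% of the stretch of the path in which the bonds change. How high is it? The calculation finds a barrier that comes to 5.9 kcal/mol above the complex of the two partners, in electronic energy at B3LYP-D3(BJ)/def2-SVP in the gas phase. Beside it stands a barrier that comes to 11.4 kcal/mol above the complex of the two partners, in electronic energy at ωB97M-V/def2-TZVP//B3LYP-D3(BJ)/def2-SVP in the gas phase. How far have the bonds come at that point? Judged by how far the bond changes have come at the transition state, 38% on average (under 40% early, over 60% late), the transition state is early; the per cent of the stretch says where it lies on the way, which is another measure. How do the two bonds at H8 stand to each other at the transition state? B8-H8 and H8-C7 are about equally far along at the transition state. And how do they stand against H9-N9? B8-H8 is further along than H9-N9 at the transition state, and at the transition state, H9-N9 is less advanced than H8-C7.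

The atoms to look at next are H8 and H9. Once 50% of the stretch of the path in which the bonds change lies behind, the electronic energy at B3LYP-D3(BJ)/def2-SVP in the gas phase has come to 5.6 kcal/mol above the complex of the two partners; H9-O1 measures 1.32 Å (bond order 0.35), H8-C7 measures 1.28 Å (0.56), H9-N9 measures 1.19 Å (0.53), B8-H8 measures 1.45 Å (0.39). Do H9-O1 and H9-N9, the two bonds at H9, change together or one after the other? Along the path H9-O1 and H9-N9 change together.

Attention moves on to C7 and O1, the new partners of H8 and H9. Once 96% of the stretch of the path in which the bonds change lies behind, the electronic energy at B3LYP-D3(BJ)/def2-SVP in the gas phase has come to 14.7 kcal/mol below the complex of the two partners; H9-O1 measures 0.97 Å (bond order 0.79), H8-C7 measures 1.11 Å (0.91), H9-N9 measures 1.84 Å (0.08), B8-H8 measures 2.02 Å (0.05). From the point at 96% of that stretch the energy has 7.7 kcal/mol yet to fall to the minimum at the product end of the path. The step has a -22.4 kcal/mol reaction energy between the minima at the two ends of the path, in electronic energy at B3LYP-D3(BJ)/def2-SVP in the gas phase.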